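`F[C:6](=[CH2:4])[CH:1]=[O:7].CCO[CH:2]=[CH2:3]>>CCO[C@@H:2]1[CH2:4][C:6](F)=[CH:1][O:7][CH2:3]1`

Drawn out, an aldehyde with a fluorine on its vinyl carbon meets ethyl vinyl ether, and a six-membered ring with one oxygen closes. Two bonds form: C4-C2 and O7-C3. Is it the carbon of the aldehyde group whose charge turns negative by the largest amount on the way to the transition state?

The fluoro aldehyde is `F[C:6](=[CH2:4])[CH:1]=[O:7]`, the vinyl ether is `CCO[CH:2]=[CH2:3]` and the ring product is `CCO[C@@H:2]1[CH2:4][C:6](F)=[CH:1][O:7][CH2:3]1`. In the calculation, at the reactant end of the path the two partners lie side by side in one complex.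

The IAO charges on the labelled atoms, at B3LYP-D3(BJ)/def2-SVP, in e, each at the reactant end of the path, at the transition state and at the product end: C4 -0.28, -0.26, -0.28; C6 0.23, 0.22, 0.20; C1 0.24, 0.09, -0.01; O7 -0.37, -0.41, -0.34; C2 0.07, 0.06, 0.09; C3 -0.40, -0.20, -0.06.

C1 is the aldehyde carbon, double-bonded to O7 and joined to the fluorine-bearing C6, and on the way to the transition state C1 has become more negative by 0.15 e: the largest such shift among the labelled atoms. C3 is the methylene end of the vinyl ether, the carbon that O7 attacks, and on the way to the transition state C3 has become more positive by 0.20 e: the largest such shift among the labelled atoms. By the transition state about half of the shift in charge on the labelled atoms has taken place.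

Bond by bond, the Wiberg order (IAO basis, at B3LYP-D3(BJ)/def2-SVP) at the reactant end of the path, the transition state, the product end: C4-C2 0.00, 0.47, 0.97; O7-C3 0.00, 0.41, 0.94; C6-C1 1.02, 1.38, 1.76; C4-C6 1.82, 1.35, 1.02; C1-O7 1.88, 1.42, 1.05; C2-C3 1.85, 1.36, 0.98.

A synchronicity of 1 would mean that the bonds that form or break (C4-C2 and O7-C3) have all gone through the same share of their change in bond order at the transition state; it is 0.94, and the bonds that only change their order are not counted in it. Reactant end of the path, transition state, product end: in that order, the sum of the Wiberg orders of the changing bonds that end at one atom: C1 (C6-C1 and C1-O7): 2.90, 2.80, 2.81, the transition state's neither the lowest nor the highest of the three by as much as 0.10; C3 (O7-C3 and C2-C3): 1.85, 1.77, 1.92, the transition state's neither the lowest nor the highest of the three by as much as 0.10.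

For this exo transition state, with its ring of six reacting atoms, the calculation finds a barrier of 34.8 kcal/mol in electronic energy above the separated molecules at ωB97M-V/def2-TZVP//B3LYP-D3(BJ)/def2-SVP in the gas phase.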